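In `CCO/[CH:8]=[CH:3]/[CH2:9][B:2](F)F>>CCO[C@@H:8]([CH:3]=[CH2:9])[B:2](F)F`, the new bond is B2-C8 and the bond that breaks is B2-C9. Those are the two bonds to keep track of. Read the left side first: C9 is a methylene carbon holding boron, C3 is its neighbour, and C3 is double-bonded to C8, which carries the ethoxy group. Boron carries two fluorines on both sides of the arrow. On the right side the same boron is bonded to C8, and the chain ends in a methylene at C9. The double bond has to move as well: C3-C8 drops to a single bond and C9-C3 rises to a double bond. The three carbons stay joined in one chain, and boron changes its place on that chain. C8 ends up with four different groups: hydrogen, the ethoxy group, boron and C3.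

As drawn, from left to right, this step is a 1,3-borotropic shift of an allylboron compound.

Anyone planning around this step has plain questions. How high is the barrier that boron has to get over? How far does that figure move when the method changes and the structures stay put? And where does the step end once boron has arrived on C8? One saddle point can be quoted with several barrier figures, and I want to see each one with its label on before I plan with any of them.

What follows is electronic energy at ωB97M-V/def2-TZVP on geometries from B3LYP-D3(BJ)/def2-SVP in the gas phase, with each barrier counted from the reactant at its lowest located minimum, wherever nothing else is named. The move of boron from C9 to C8 faces a barrier of 37.4 kcal/mol in electronic energy above the reactant at its lowest located minimum at ωB97M-V/def2-TZVP//B3LYP-D3(BJ)/def2-SVP in the gas phase.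

Now for the method question. Keeping the structures of the saddle point and of the minima on both sides as B3LYP-D3(BJ)/def2-SVP gave them, the barrier in electronic energy above the reactant at its lowest located minimum in the gas phase is 36.9 kcal/mol at B3LYP-D3(BJ)/def2-SVP, 40.6 kcal/mol at B3LYP-D3(BJ)/def2-TZVP, 36.2 kcal/mol at M06-2X/def2-TZVP, 35.5 kcal/mol at ωB97X-D/def2-SVP and 37.4 kcal/mol at ωB97M-V/def2-TZVP. Each of these figures can be held against the method that supplied the structures. Taking the pairs in turn, from B3LYP-D3(BJ)/def2-SVP to B3LYP-D3(BJ)/def2-TZVP//B3LYP-D3(BJ)/def2-SVP the barrier, counted from the reactant at its lowest located minimum, rises by 3.7 kcal/mol; both barriers are in electronic energy in the gas phase. Next, from B3LYP-D3(BJ)/def2-SVP to M06-2X/def2-TZVP//B3LYP-D3(BJ)/def2-SVP the barrier, counted from the reactant at its lowest located minimum, moves by 0.7 kcal/mol: the two values count as about the same; both barriers are in electronic energy in the gas phase. Last, from B3LYP-D3(BJ)/def2-SVP to ωB97X-D/def2-SVP//B3LYP-D3(BJ)/def2-SVP the barrier, counted from the reactant at its lowest located minimum, falls by 1.4 kcal/mol; both barriers are in electronic energy in the gas phase.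

That leaves the product end of the path, the minimum with boron on C8. The step carries a reaction energy that comes to 8.9 kcal/mol in electronic energy between the minima at the two ends of the path at B3LYP-D3(BJ)/def2-SVP in the gas phase. The step ends with a reaction energy that comes to 8.5 kcal/mol in electronic energy between the minima at the two ends of the path at ωB97M-V/def2-TZVP//B3LYP-D3(BJ)/def2-SVP in the gas phase.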